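Which bonds have to be made and broken in `C[Si](C)(C)C[CH2:2][C:3]Cl>>C[Si](C)(C)C/[CH:2]=[CH:3]\Cl`?

The step drawn here, read from left to right, is a 1,2-shift of hydrogen in a singlet carbene.

H2-C3 is the new bond on the product side, and H2-C2 is the bond that is gone. One bond forms and one breaks, and the atom H2 stands in both: it is bonded to C2 on the left and to C3 on the right.

What does the left side hold? One molecule, a carbene. C3 is the carbene carbon and carries a chlorine atom. C2 is a methylene carbon that holds H2 and a second hydrogen atom, and a further methylene group links it to a trimethylsilyl group.

What does the right side hold? One molecule again, an alkene built from the same atoms. C2-C3, a single bond on the left, rises to a double bond on the right. C2 now has one hydrogen atom, and C3 holds the former H2 beside its chlorine atom.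

What is the arrangement at the new double bond? As drawn, the chlorine atom on C3 and the methylene group on C2 stand cis across C2-C3.

The class is one in which one molecule becomes another; the two reaction energies told here are taken between the reactant and the product, each at its lowest located minimum, as the product side's energy less the reactant side's; a single level serves throughout, B3LYP-D3(BJ)/def2-SVP in the gas phase, for geometries and harmonic frequencies too. In electronic energy the reaction energy is -64.3 kcal/mol, with zero-point energy -62.6 kcal/mol: this step's correction comes to +1.7 kcal/mol.

Zero-point energy is what vibrations hold even at absolute zero; as many molecules leave as entered, and what changes is how stiff the vibrations are. Over 14,077 computed steps of every class in which one molecule becomes another (up to 26 non-hydrogen atoms), the middle one of the corrections is 0.0 kcal/mol; four in five stay between -0.9 kcal/mol and +1.8 kcal/mol; so a step of no known class is estimated by its electronic reaction energy unchanged, with 1.8 kcal/mol as the margin.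

In this one class 117 steps are counted: median correction +1.6 kcal/mol, four fifths of them between +0.8 kcal/mol and +2.0 kcal/mol; this step's own correction lies inside that range. The finer rule puts the reaction energy with zero-point energy of a further step of the class at its electronic reaction energy plus 1.6 kcal/mol, margin 0.8 kcal/mol, as far as that range reaches from the median; what the margin covers is the correction's spread, not the error of a reaction energy.

This step by the coarser rule: -64.3 kcal/mol unchanged, against -62.6 kcal/mol from the calculation, a gap of 1.7 kcal/mol, inside that rule's margin of 1.8 kcal/mol. With the class's median instead, -64.3 kcal/mol plus 1.6 kcal/mol makes -62.7 kcal/mol, 0.1 kcal/mol away from the computed -62.6 kcal/mol, inside the class's margin of 0.8 kcal/mol; of the two the class's rule lands nearer.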